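A: Everyone talks about "the barrier" of a step, but which number is that, for this one here?

B: Let us begin with the drawing: `CC[B:6](C)[CH2:8][C:7]#[N:9]>>CC[B:6](C)[N:9]=[C:7]=[CH2:8]`. On the left, B6 carries an ethyl group and a methyl group, and its third bond goes to C8, a methylene carbon. C8 is joined to C7, the carbon of the cyano group, and N9 is the nitrogen at its end. On the right, B6 stands on N9, and C8 is a methylene end joined to C7 by a double bond. B6-N9 forms and B6-C8 breaks. C8-C7 gains double-bond character, and C7-N9, drawn triple on the left, is drawn double on the right.

The step drawn here, read from left to right, is a 1,3 shift of boron from carbon to nitrogen in alpha-boryl nitriles.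

What is open? How high is the saddle point above the reactant? How far does that number move with the kind of energy, the level and the medium?

We need a convention first: unless the sentence names something else, read every energy as electronic energy at ωB97M-V/def2-TZVP on geometries from B3LYP-D3(BJ)/def2-SVP in the gas phase and every barrier as measured from the reactant at its lowest located minimum. On that footing, the step has a barrier that comes to 27.4 kcal/mol above the reactant at its lowest located minimum, in electronic energy at ωB97M-V/def2-TZVP//B3LYP-D3(BJ)/def2-SVP in the gas phase.

Now go through the kinds of energy. With zero-point energy included, the step has a barrier that comes to 27.3 kcal/mol above the reactant at its lowest located minimum, in electronic energy with zero-point energy at ωB97M-V/def2-TZVP//B3LYP-D3(BJ)/def2-SVP in the gas phase. Enthalpy comes next, with a barrier that comes to 26.5 kcal/mol above the reactant at its lowest located minimum, in enthalpy at ωB97M-V/def2-TZVP//B3LYP-D3(BJ)/def2-SVP in the gas phase. Free energy brings a barrier that comes to 29.3 kcal/mol above the reactant at its lowest located minimum, in free energy (harmonic, 1 atm) at ωB97M-V/def2-TZVP//B3LYP-D3(BJ)/def2-SVP in the gas phase.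

The treatment of low modes after Grimme gives each vibration an entropy between that of a harmonic oscillator and that of a free rotor, the softer the vibration the closer to the rotor, while zero-point energy and enthalpy stay harmonic. With that treatment, the step has a barrier that comes to 28.4 kcal/mol above the reactant at its lowest located minimum, in free energy (low modes after Grimme, 1 atm) at ωB97M-V/def2-TZVP//B3LYP-D3(BJ)/def2-SVP in the gas phase.

The standard state is the next thing to change. The harmonic treatment then gives a barrier that comes to 29.3 kcal/mol above the reactant at its lowest located minimum, in free energy (harmonic, 1 M) at ωB97M-V/def2-TZVP//B3LYP-D3(BJ)/def2-SVP in the gas phase. The treatment after Grimme gives a barrier that comes to 28.4 kcal/mol above the reactant at its lowest located minimum, in free energy (low modes after Grimme, 1 M) at ωB97M-V/def2-TZVP//B3LYP-D3(BJ)/def2-SVP in the gas phase.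

Now keep the geometries and change the level: one set of structures, the saddle point and the minima on both sides as optimised at B3LYP-D3(BJ)/def2-SVP, gives a barrier in electronic energy above the reactant at its lowest located minimum in the gas phase of 27.2 kcal/mol at B3LYP-D3(BJ)/def2-SVP, 28.4 kcal/mol at B3LYP/6-31G(d), 27.9 kcal/mol at ωB97X-D/def2-SVP and 27.4 kcal/mol at ωB97M-V/def2-TZVP. Two comparisons with the geometry's own level belong here. In the first, set against B3LYP-D3(BJ)/def2-SVP, B3LYP/6-31G(d)//B3LYP-D3(BJ)/def2-SVP raises the barrier, counted from the reactant at its lowest located minimum, by 1.2 kcal/mol; both barriers are in electronic energy in the gas phase. In the second, set against B3LYP-D3(BJ)/def2-SVP, ωB97X-D/def2-SVP//B3LYP-D3(BJ)/def2-SVP moves the barrier, counted from the reactant at its lowest located minimum, by 0.7 kcal/mol: the two values count as about the same; both barriers are in electronic energy in the gas phase.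

The medium remains, with two solvents and two continuum models for each. For the first solvent, going from the gas phase to a conductor-like polarizable continuum model of acetonitrile at B3LYP-D3(BJ)/def2-SVP, in electronic energy, raises the barrier, counted from the reactant at its lowest located minimum, by 3.1 kcal/mol. Its second model gives this: going from the gas phase to the SMD (solvation model based on density) continuum model of acetonitrile at B3LYP-D3(BJ)/def2-SVP, in electronic energy, raises the barrier, counted from the reactant at its lowest located minimum, by 3.2 kcal/mol. For the other solvent, going from the gas phase to a conductor-like polarizable continuum model of toluene at B3LYP-D3(BJ)/def2-SVP, in electronic energy, raises the barrier, counted from the reactant at its lowest located minimum, by 1.7 kcal/mol. Its second model gives this: going from the gas phase to the SMD (solvation model based on density) continuum model of toluene at B3LYP-D3(BJ)/def2-SVP, in electronic energy, raises the barrier, counted from the reactant at its lowest located minimum, by 1.4 kcal/mol.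

And where does the step lead? The step has a reaction energy of -5.9 kcal/mol between the minima at the two ends of the path, in electronic energy at B3LYP-D3(BJ)/def2-SVP in the gas phase. It also has a reaction energy of 1.5 kcal/mol between the minima at the two ends of the path, in electronic energy at ωB97M-V/def2-TZVP//B3LYP-D3(BJ)/def2-SVP in the gas phase.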